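`C[C:8]1(C)[O:5][CH:1]=[C:9]1C(=O)C(F)(F)F`

One group differs between the two structures, the group on C9. The trifluoroacetyl member starts from `C[C:8]1(C)[O:5][CH:1]=[C:9]1C(=O)C(F)(F)F` and the 3-nitrophenyl member from `C[C:8]1(C)[O:5][CH:1]=[C:9]1c1cccc([N+](=O)[O-])c1`. Each holds a four-membered ring with an oxygen in it, and two methyl groups stand on C8. For the trifluoroacetyl member the step is drawn as `C[C:8]1(C)[O:5][CH:1]=[C:9]1C(=O)C(F)(F)F>>C[C:8](C)=[C:9](C(=O)C(F)(F)F)[CH:1]=[O:5]`, and `C[C:8]1(C)[O:5][CH:1]=[C:9]1c1cccc([N+](=O)[O-])c1>>C[C:8](C)=[C:9](c1cccc([N+](=O)[O-])c1)[CH:1]=[O:5]` is its 3-nitrophenyl counterpart. O5-C8 breaks, and the ring opens. In the drawings O5-C1 rises to a double bond, C9-C8 rises to a double bond and C1-C9 drops to a single bond. The varied group stands on neither end of the breaking bond: it sits on C9, next to C8.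

What has to be known? Does the group on C9 alter the barrier, and in which direction? How long is the breaking bond at each transition state? What charge sits on its two atoms? Where does each step end?

A sceptic wants the terms of any comparison stated, and here they are: the setting, unless another is named: electronic energy, ωB97M-V/def2-TZVP//B3LYP-D3(BJ)/def2-SVP, the gas phase; a barrier is measured from the reactant at its lowest located minimum. On the barrier itself, from the trifluoroacetyl member to the 3-nitrophenyl member the barrier in electronic energy above the reactant at its lowest located minimum at ωB97M-V/def2-TZVP//B3LYP-D3(BJ)/def2-SVP in the gas phase goes up by 5.4 kcal/mol, from 22.4 kcal/mol to 27.8 kcal/mol.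

A barrier leaves the saddle points unseen, and those have to be examined one at a time. For everything about them, the charges are IAO charges and the bond orders are of Wiberg's kind, in the IAO basis, at B3LYP-D3(BJ)/def2-SVP. Where on the path does each one lie? The transition state of the trifluoroacetyl member is late, while the transition state of the 3-nitrophenyl member is central.

The breaking bond is the one to measure. In the optimised structures, O5-C8 at the transition state of the 3-nitrophenyl member, 2.10 Å, is shorter than that bond at the transition state of the trifluoroacetyl member, 2.14 Å. Now take O5 on its own: the calculation finds that the charge on O5 at the transition state of the trifluoroacetyl member, -0.43 e, and that at the transition state of the 3-nitrophenyl member, -0.45 e, are about the same. Then C8, the atom bonded to C9, where the charge on C8 at the transition state of the 3-nitrophenyl member, 0.28 e, is more negative than that at the transition state of the trifluoroacetyl member, 0.32 e.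

Where does each step end? The reaction energy in electronic energy between the reactant and the product, each at its lowest located minimum at ωB97M-V/def2-TZVP//B3LYP-D3(BJ)/def2-SVP in the gas phase for the 3-nitrophenyl member, -16.0 kcal/mol, is lower than that for the trifluoroacetyl member, -10.4 kcal/mol.

Does the charge on C8 at the transition state go along with the barrier here?

In this pair the lower barrier in electronic energy above the reactant at its lowest located minimum at ωB97M-V/def2-TZVP//B3LYP-D3(BJ)/def2-SVP in the gas phase goes with the more positive charge on C8 at the transition state.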